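Which bonds have to be made and broken, and between which labelled atoms, in the step `CC[N+:1](=[CH2:8])[C-:2](C#N)[C:3](C(C)(C)C)=[O:5]>>CC[N:1]1[CH2:8][O:5][C:3](C(C)(C)C)=[C:2]1C#N`, read from left to right?

The step drawn here, read from left to right, is a ring closure of an acyl azomethine ylide to a 4-oxazoline.

C8-O5 is the one new bond, and no pair of atoms bonded on the left stands apart on the right. The reactant `[CH2:8]=[N+:1](CC)[C-:2](C#N)[C:3](=[O:5])C(C)(C)C` is an open chain with two formal charges, a plus on N1 and a minus on C2. N1 holds a double bond to the methylene carbon C8, a single bond to C2 and an ethyl group. C2 bears the cyano group and is bonded to C3, the carbonyl carbon, which carries a tert-butyl group and the double-bonded oxygen O5. The product `CC[N:1]1[CH2:8][O:5][C:3](C(C)(C)C)=[C:2]1C#N` has no formal charges and holds a five-membered ring of three carbons, one nitrogen and one oxygen. N1-C8 drops to a single bond, and C3-O5 drops to a single bond. C2-C3 rises to a double bond, the one double bond of the ring. In the ring, the methylene carbon C8 stands between N1 and O5.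

Each reaction energy is taken between the reactant and the product, each at its lowest located minimum; the energies are electronic, in the gas phase; the two levels differ in how the energy is computed, not in the structures: the geometries are those of B3LYP-D3(BJ)/def2-SVP.

For this step the calculation gives a reaction energy of -5.2 kcal/mol at B3LYP/def2-SVP and of -4.6 kcal/mol at B3LYP-D3(BJ)/def2-SVP; that is a shift of +0.6 kcal/mol.

In this class, with 55 steps counted, the median shift is +1.0 kcal/mol, with eight of ten between +0.4 kcal/mol and +1.7 kcal/mol; this step, one of those counted, lies inside that span.

On a further step of the class, add 1.0 kcal/mol to the value at B3LYP/def2-SVP, and the result estimates that step's reaction energy at B3LYP-D3(BJ)/def2-SVP; 0.7 kcal/mol is the margin, as far as that span reaches from the median; what the margin covers is the shift's spread among the counted steps, not the error of either level; in this class the margin exceeds half of the median shift (0.7 kcal/mol against 1.0 kcal/mol): eight of ten counted steps shift the same way, by anything from +0.4 kcal/mol to +1.7 kcal/mol, so the rule gives the direction rather than the size.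

On this step: -5.2 kcal/mol plus 1.0 kcal/mol gives -4.2 kcal/mol; the value computed at B3LYP-D3(BJ)/def2-SVP is -4.6 kcal/mol; the difference, 0.4 kcal/mol, is inside the margin; without the median shift the two values lie 0.6 kcal/mol apart.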